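`C[C:6](C)=[S+:5][O-:8].CC/[CH:4]=[CH:2]/C=O`

Two methyl groups sit on C6 of `C[C:6](C)=[S+:5][O-:8]`, the carbon next to S5; S5 carries a formal plus charge and O8 a formal minus charge. In the other molecule on the left side, `CC/[CH:4]=[CH:2]/C=O`, a formyl group sits on C2 and an ethyl group on C4, drawn trans across the double bond, and each of these two carbons carries one hydrogen. The right side holds one molecule, `CC[C@@H:4]1[O:8][S:5][C:6](C)(C)[C@H:2]1C=O`.

As drawn, from left to right, this step is a 1,3-dipolar cycloaddition of a sulfine (a thiocarbonyl oxide) to an alkene.

The sulfine brings the chain C6, S5, O8 to the reaction, and the alkene brings C2 and C4. Two bonds form. C6-C2 joins the carbon end of the chain to the carbon with the formyl group, and O8-C4 joins the oxygen end to the carbon with the ethyl group. C6-S5 drops to a single bond, and C2-C4 drops to a single bond. These two double bonds of the left side are gone, and each of C6, C2 and C4 has four single bonds in the product. The product is a ring of five atoms in which oxygen and sulfur are direct neighbours. The formal charges on S5 and O8 are absent from the right side, which is drawn as a neutral molecule with no charges at all. C2 and C4 each become a stereocentre, and the product is drawn with a defined configuration at both, while C6, with its two identical methyl groups, is no stereocentre.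

Energies, geometries and harmonic frequencies alike come from B3LYP-D3(BJ)/def2-SVP, gas phase; the two reaction energies told here are taken between the separate, relaxed molecules of the two sides, as the product side's energy less the reactant side's; in this class two molecules become one; each species counts as an ideal gas at 1 atm, 298.15 K. This step has an electronic reaction energy of -33.9 kcal/mol; in free energy it stands at -15.6 kcal/mol: a correction of +18.3 kcal/mol. +15.2 kcal/mol is the entropy term by itself: two freely moving molecules have become one, which trades translation and rotation for vibration; beside the entropy term stands +3.1 kcal/mol of zero-point energy and thermal enthalpy. Taking every class together, over 22,021 computed steps in which two molecules become one, none larger than 28 non-hydrogen atoms, the middle one of the corrections is +18.1 kcal/mol; four in five stay between +16.1 kcal/mol and +19.7 kcal/mol; for a step whose class is not counted, that gives: electronic reaction energy plus 18.1 kcal/mol, margin 2.0 kcal/mol. The margin is too narrow for some kinds of joining, though, whose correction is only about 15 kcal/mol. Within the class, over 512 counted steps, the correction has its median at +18.6 kcal/mol; +17.7 kcal/mol to +19.7 kcal/mol holds four of five; this step lies inside that range. On a further step of the class the estimate of the reaction energy in free energy is its electronic reaction energy plus 18.6 kcal/mol, give or take 1.1 kcal/mol (how far that range reaches from its median); such a margin covers the correction alone and says nothing of how accurate either reaction energy is. For this step the count of molecules alone leads to -15.8 kcal/mol, the calculation to -15.6 kcal/mol: a gap of 0.2 kcal/mol, inside the count's margin of 2.0 kcal/mol. Worked with the class's median, -33.9 kcal/mol plus 18.6 kcal/mol comes to -15.3 kcal/mol, 0.3 kcal/mol from the computed -15.6 kcal/mol, inside the class's margin of 1.1 kcal/mol; here the coarser rule comes nearer. The def2-SVP basis is too small for the bonds of oxidised sulfur. On the same geometries the more reliable ωB97M-V/def2-TZVP gives this step an electronic reaction energy of -27.8 kcal/mol.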